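The ring of atoms in which the bonds change has five members at the saddle point, and the labels in `C[CH:3]=[N+:4]=[N-:1].C[C:5](C)=[CH2:2]>>C[C@@H:3]1[N:4]=[N:1][CH2:2][C:5]1(C)C` give them going round: C3, N4, N1, C2, C5. Three of those atoms come from the diazo compound `CC=[N+]=[N-]` and two from the alkene `C=C(C)C`.

Left side of the arrow, atom by atom. C3 carries one methyl group and one hydrogen and is doubly bonded to N4. N4 is the middle atom of the chain and bears a formal plus charge. N1 is the terminal atom and bears a formal minus charge. In the alkene, C5 carries two methyl groups, C2 is the methylene end, and C5-C2 is the double bond. Neither partner holds a ring as drawn.

Right side: `C[C@@H:3]1[N:4]=[N:1][CH2:2][C:5]1(C)C` is a five-membered ring with no formal charges. C3 keeps its methyl group and its hydrogen and is drawn as a stereocentre. C5 keeps both methyl groups and has four carbon neighbours. C2 keeps both of its hydrogens and sits between N1 and C5 in the ring. No atom leaves and no hydrogen moves: every atom of both partners ends up in the one product.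

So the bookkeeping is short. Two bonds form: C3-C5 forms between the two carbons that carry methyl groups, and N1-C2 forms between the terminal nitrogen and the methylene end. C3-N4 drops to a single bond, and C5-C2 drops to a single bond. N4-N1 is drawn double on both sides of the arrow. N4 has the same two neighbours, C3 and N1, on both sides as well.

How high is this step?

Energies are electronic, at B3LYP-D3(BJ)/def2-SVP; the barrier is counted from the complex of the two partners; each number in a solvent rests on single points at the gas-phase geometries and is set against the gas phase; 0.5 kcal/mol or less counts as about the same. The calculation finds a barrier of 19.7 kcal/mol in the gas phase. None of the four media moves the barrier by more than 0.5 kcal/mol: acetonitrile 0.0 in the conductor-like model and down 0.2 in SMD, toluene 0.0 and up 0.1: all four count as about the same as in the gas phase. The charges are IAO charges. The labelled atoms are C3, N4 and N1 of the diazo compound and C2 and C5 of the alkene; C3-C5 and N1-C2 are the bonds that form at them, and C3-N4 and C5-C2 each drop to a single bond. Signs aside, the labelled atoms bear 0.33 e less charge at the transition state than at the reactant end of the path. Take the 7,221 steps computed alike whose labelled atoms bear over 0.10 e less charge, signs aside, at the transition state: in every 100 of them acetonitrile in the conductor-like model lowers the barrier in 31, leaves it about the same in 37 and raises it in 32; this step is among the 37 with about the same barrier; in SMD acetonitrile leaves this step's barrier about the same.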